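The forecaster could see the structures, the bonds that change, the level and the medium; it could see no number from the calculation. The step as drawn is `CO[C:8](=O)[C@:6]1(C)[CH:7]=[CH:2][C:1](c2cccnc2)=[CH:4]1>>CO[C:8](=O)[C@H:7]1[C:6](C)=[CH:4][C:1](c2cccnc2)=[CH:2]1`.

As drawn, from left to right, this step is a [1,5]-sigmatropic shift of an acyl group around a cyclopentadiene ring.

What can anyone read from that drawing alone? The ring has five carbon atoms. C6 carries the methyl group and the ester group, whose carbonyl carbon is C8. C7 is a ring neighbour of C6 and carries a hydrogen, and C1 carries the pyridyl group. The C8-C6 bond breaks and the C8-C7 bond forms. On the product side C7 holds the hydrogen and the ester group, while C6 keeps its methyl group. C6-C4 rises to a double bond and C2-C1 rises to a double bond, while C7-C2 drops to a single bond and C1-C4 drops to a single bond.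

What cannot be read from the drawing is the height of the climb or the shape of its summit. The forecaster reasoned that the carbonyl pi system could interact with the diene in a bridged geometry. It reasoned that this should help the transition state more than a simple alkyl group could. The forecaster expected the methoxy group to temper that help somewhat. A migrating methyl group would face a higher barrier, in the forecaster's view. The forecaster pictured C8 as an essentially symmetric bridge between C6 and C7, and it judged the transition state central. It expected both partial bonds to be long. It expected C8-C7 to be a touch longer than C8-C6.

Each of those claims needs testing. Is anything stable met between the two ends of the path? The path runs in one stage. Is the summit a true saddle point? The calculation locates a structure with a single imaginary frequency of 618i cm-1. What moves in that mode? Of the stretching of the two forming and breaking bonds in the imaginary mode, C8-C7 makes up 51%.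

Energies come next. The level is PBE0-D3(BJ)/def2-TZVP//B3LYP-D3(BJ)/def2-SVP in the gas phase and the energies are given in electronic energy, unless something else is named; a barrier is counted from the reactant at its lowest located minimum. How do the two sides compare? The calculation places them at a reaction energy of -4.4 kcal/mol in electronic energy between the separate, relaxed molecules of the two sides at PBE0-D3(BJ)/def2-TZVP//B3LYP-D3(BJ)/def2-SVP in the gas phase. And how high is the climb? For that the calculation gives a barrier in electronic energy above the reactant at its lowest located minimum at PBE0-D3(BJ)/def2-TZVP//B3LYP-D3(BJ)/def2-SVP in the gas phase that comes to 27.4 kcal/mol. The blind forecast of 26.0 kcal/mol for the barrier in electronic energy above the reactant at its lowest located minimum at PBE0-D3(BJ)/def2-TZVP//B3LYP-D3(BJ)/def2-SVP in the gas phase came out 1.4 kcal/mol too low, which counts as a hit.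

Where does the ester carbon stand at the summit? Begin with the bond being lost. The path opens with C8-C6 measuring 1.53 Å at the reactant end of the path. Next comes C8-C6 measuring 1.91 Å at the transition state. The forecast of 2.15 Å for C8-C6 came out 0.24 Å too long.

Now the new bond. The optimised structure has C8-C7 measuring 1.90 Å. The forecast of 2.22 Å for C8-C7 came out 0.32 Å too long. The path closes with C8-C7 measuring 1.52 Å at the product end of the path. Set side by side, C8-C7 at the transition state, 1.90 Å, and C8-C6, 1.91 Å, are about the same.

Distances alone leave one question open: how far have the bonds come in electronic terms? Bond orders are Wiberg bond orders in the IAO basis and charges are IAO charges, at B3LYP-D3(BJ)/def2-SVP. The two bonds at C8 show a bond order of 0.42 for C8-C7 at the transition state and a bond order of 0.42 for C8-C6. The ring answers with a bond order of 1.33 for C6-C4 and a bond order of 1.37 for C2-C1, against a bond order of 1.37 for C7-C2 and a bond order of 1.40 for C1-C4. Does the migrating carbon change its charge on the way? The path starts with C8 with a charge of 0.52 e at the reactant end of the path and then has C8 with a charge of 0.51 e at the transition state. What remains is the progress of each bond. C8-C7 has made 44% of its change in bond order, and C8-C6 has made 55% of its change in bond order. The two forming and breaking bonds have made 49% of their change in bond order on average. The blind forecast that the transition state would be central holds: the transition state is central.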